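`COC(=O)C[C:2]#[N+:1][S-:3].O=C[CH:5]=[CH2:8]`

The one change between these two reactions sits on C2. In `COC(=O)C[C:2]#[N+:1][S-:3]` it carries the (methoxycarbonyl)methyl group, and in `Fc1ccccc1[C:2]#[N+:1][S-:3]` it carries the 2-fluorophenyl group. Everything else is identical, including the partner `C=CC=O`. What does the new group touch? In the first case C2 is joined to a methylene carbon that holds the ester group. In the second case C2 is joined straight to a ring carbon, and the fluorine stands on the neighbouring ring carbon.

Now follow the atoms through `COC(=O)C[C:2]#[N+:1][S-:3].O=C[CH:5]=[CH2:8]>>COC(=O)C[C:2]1=[N:1][S:3][C@H:5](C=O)[CH2:8]1`. C2-C8 forms, linking C2 to the methylene end of the partner. S3-C5 forms at the carbon that bears the aldehyde group. C8-C5 drops to a single bond, and N1-C2 drops from a triple to a double bond. The product `COC(=O)CC1=NS[C@H](C=O)C1` has a five-membered ring. Where does the group stand relative to all this? It stands on an atom that gains a bond.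

That leaves you three questions. What does the change do to the barrier? What do the two new bonds look like at each transition state? And where does each step end?

Start with the energies. The level is ωB97M-V/def2-TZVP//B3LYP-D3(BJ)/def2-SVP in the gas phase and the energies are given in electronic energy, unless something else is named; a barrier is counted from the separated molecules. How high is the barrier? From the 2-fluorophenyl member to the (methoxycarbonyl)methyl member the barrier in electronic energy above the separated molecules at ωB97M-V/def2-TZVP//B3LYP-D3(BJ)/def2-SVP in the gas phase goes down by 1.3 kcal/mol, from 5.7 kcal/mol to 4.4 kcal/mol.

Turn now to the transition states. For what comes next, bond orders are Wiberg bond orders in the IAO basis, at B3LYP-D3(BJ)/def2-SVP. Where on the path does each one stand? The transition state is early in both members. How far has C2-C8 come, the bond at the atom carrying the group, and how far has S3-C5 come at the other end of the unit? The two members are about the same in the mean share of their change in bond order that the two forming bonds have made, the share of its change in bond order that C2-C8 has made, the share of its change in bond order that S3-C5 has made and the synchronicity, all at the transition state.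

Where does the step end, once the ring has closed? The reaction energy in electronic energy between the separate, relaxed molecules of the two sides at ωB97M-V/def2-TZVP//B3LYP-D3(BJ)/def2-SVP in the gas phase for the (methoxycarbonyl)methyl member, -54.3 kcal/mol, is lower than that for the 2-fluorophenyl member, -51.5 kcal/mol.

Now put a second pair of barriers beside the first, and judge the two for yourself. The barrier in electronic energy above the separated molecules at B3LYP-D3(BJ)/def2-SVP in the gas phase for the 2-fluorophenyl member, 0.7 kcal/mol, is higher than that for the (methoxycarbonyl)methyl member, -2.6 kcal/mol.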